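In `[H]/N=[CH:3]\[CH:5]=C.C[NH:9]NN>>[H]/N=[CH:3]\[N:9](C)NN.C=[CH2:5]`, the bonds to be made are H9-C5 and N9-C3, and the bonds to be broken are N9-H9 and C3-C5. In this step, as in every member of its class, a carbon-hydrogen bond forms, a carbon-nitrogen bond forms, a carbon-carbon bond breaks and a hydrogen-nitrogen bond breaks; the members are steps that start from two molecules, all from a public data set and recomputed here. In the steps of one class the same bonds change and the same ones share an atom; the members have at most 10 non-hydrogen atoms.

One reactant, `[H]/N=[CH:3]\[CH:5]=C`, is an open chain of four heavy atoms: an imine nitrogen carrying one hydrogen is double-bonded to C3, C3 carries one hydrogen and is singly bonded to C5, and C5 carries one hydrogen and is double-bonded to a terminal methylene carbon. The other reactant, `C[NH:9]NN`, is a chain of three nitrogens. N9 stands at one end and carries a methyl group, H9 and the central nitrogen; the central nitrogen carries one hydrogen, and the far end is an amino group. At the saddle point, H9, C5, C3 and N9 form a ring of four atoms. What is new in the product `[H]/N=[CH:3]\[N:9](C)NN` is the N9-C3 bond: C3 now bears the imine nitrogen, one hydrogen and N9, while N9 bears the methyl group, C3 and the central nitrogen. What is new in the ethene `C=[CH2:5]` is the H9-C5 bond: C5 now bears two hydrogens and its double bond to the methylene carbon.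

On geometries from B3LYP-D3(BJ)/def2-SVP throughout: electronic energies in the gas phase, with barriers from the separated molecules. This step's barrier reads 70.0 kcal/mol at B3LYP-D3(BJ)/def2-SVP and 76.9 kcal/mol at ωB97M-V/def2-TZVP, a move by +6.9 kcal/mol. Among the 90 steps of its class computed alike the median move is +7.3 kcal/mol; between +3.6 kcal/mol and +8.7 kcal/mol lie eight of ten: this step lies inside that span. A next step of this class computed alike: its barrier at B3LYP-D3(BJ)/def2-SVP plus the class's median, give or take 3.7 kcal/mol, is what to expect at ωB97M-V/def2-TZVP: it held in eight of ten or more of these steps. If nothing is added, this step's barrier at B3LYP-D3(BJ)/def2-SVP is 6.9 kcal/mol off the one at ωB97M-V/def2-TZVP; with the median added the sum reads 77.3 kcal/mol and misses by 0.4 kcal/mol: within the allowance. This step is one of the 90 steps counted.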